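Which groups sit on or next to the reacting atoms can be read from the step as drawn, `FC(F)(F)[C:7]([CH:3]=[C:4]=[O:1])=[O:5].C[C:8]#[CH:10]>>C[c:8]1[o:5][c:7](C(F)(F)F)[cH:3][c:4](=[O:1])[cH:10]1`. The step drawn here, read from left to right, is a [4+2] cycloaddition of an alpha-oxoketene with an alkyne to a 4H-pyran-4-one. On the left stands `[O:1]=[C:4]=[CH:3][C:7](=[O:5])C(F)(F)F`, an open chain in which C7 carries the trifluoromethyl group and a double bond to O5. Its neighbour C3 bears one hydrogen and links C7 to the ketene carbon C4, which is double-bonded to both C3 and O1. The reacting ends of this molecule are O5 and C4. Its partner is the alkyne `[CH:10]#[C:8]C`, with a methyl group on C8 and a hydrogen on C10. The product, `C[c:8]1[cH:10][c:4](=[O:1])[cH:3][c:7](C(F)(F)F)[o:5]1`, is a six-membered ring with one oxygen in it. Two bonds are new on the product side: O5-C8 forms, and C4-C10 forms. No pair of atoms bonded on the left is parted on the right. O5-C7 drops to a single bond, C3-C4 drops to a single bond, and C7-C3 rises to a double bond. C8-C10, a triple bond on the left, is drawn as a double bond in the product. In the ring, O5 stands between the carbon bearing the trifluoromethyl group and the carbon bearing the methyl group. C4, with its exocyclic oxygen O1, stands between C3 and C10, each of which bears a hydrogen. By reaction energy is meant the difference between the separate, relaxed molecules of the two sides; the geometries come from B3LYP-D3(BJ)/def2-SVP and stay the same at both levels; the energies are electronic, in the gas phase. For this step the calculation gives a reaction energy of -58.5 kcal/mol at B3LYP/def2-SVP and of -64.0 kcal/mol at B3LYP-D3(BJ)/def2-SVP; that is a shift of -5.5 kcal/mol. In this class, with 277 steps counted, the median shift is -6.0 kcal/mol, with eight of ten between -7.2 kcal/mol and -4.8 kcal/mol; this step is among those counted and lies inside that span. Given a further step of the class, the class's rule gives that step's reaction energy at B3LYP-D3(BJ)/def2-SVP as the one at B3LYP/def2-SVP less 6.0 kcal/mol, give or take 1.2 kcal/mol, as far as that span reaches from the median; what the margin covers is the shift's spread among the counted steps, not the error of either level. For this step the rule yields -58.5 kcal/mol less 6.0 kcal/mol, that is -64.5 kcal/mol; at B3LYP-D3(BJ)/def2-SVP the calculation gives -64.0 kcal/mol; the difference, 0.5 kcal/mol, is inside the margin.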